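Start with the groups, straight off the drawing: `C/[N+:7]([CH2-:3])=[CH:1]/C#N.COC[N:2]=[CH2:5]>>COC[N:2]1[C@H:1](C#N)[N:7](C)[CH2:3][CH2:5]1`. C1 carries the cyano group and one hydrogen, and it is double-bonded to N7. N7 carries a methyl group and the formal plus charge. C3, also on N7, is a methylene end with the formal minus charge. In the other molecule, N2 carries the methoxymethyl group and is double-bonded to C5, a bare methylene end. Partner A is `[CH2-:3]/[N+:7](C)=[CH:1]\C#N`, which bears C1, C3 and N7, and partner B is `[CH2:5]=[N:2]COC`, which bears N2 and C5.

The step drawn here, read from left to right, is a 1,3-dipolar cycloaddition of an azomethine ylide to an imine.

Now the bookkeeping. Two bonds form, C1-N2 and C3-C5, and N2-C5 and C1-N7 each drop to a single bond. The drawn product contains a five-membered ring, and the cyano group stays on its carbon. C3-N7 is a single line on both sides of the drawing, so the drawing alone says nothing about it. Open points for later me: how long are the new bonds at the saddle point, which partner gives electrons, how high is the barrier, and where does the step end?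

Geometry comes next. The transition state found here has the exo shape, and the optimised structure shows 2.48 Å for C1-N2 and 2.12 Å for C3-C5 at the transition state. The finished ring has C1-N2 measuring 1.46 Å at the product end of the path and C3-C5 measuring 1.55 Å.

The charges are IAO charges and the bond orders are of Wiberg's kind, in the IAO basis, at B3LYP-D3(BJ)/def2-SVP. How far has each bond come at the saddle point? Here the bond order of C1-N2 at the transition state, 0.23, is smaller than that of C3-C5, 0.42. In terms of progress, C1-N2 has covered 22% of the way to its product bond order at the transition state, and C3-C5 has covered 42% of the way to its product bond order. Two of the bonds already present in the partners stand at N2-C5 with a bond order of 1.56 and C3-N7 with a bond order of 1.28. And where does this point lie between the two ends of the path? Here the two forming bonds have made 32% of their change in bond order on average, and the transition state is early.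

Which partner gives electrons? On the orbital side, the gap from the HOMO of partner A to the LUMO of partner B at B3LYP-D3(BJ)/def2-SVP, 4.6 eV, is smaller than the gap from the HOMO of partner B to the LUMO of partner A at B3LYP-D3(BJ)/def2-SVP, 5.5 eV. As for the charge itself, partner A has given up 0.18 e of charge at the transition state, and partner B has taken up 0.18 e of charge at the transition state.

What motion carries the system across the saddle point? The structure has a single imaginary frequency of 337i cm-1, and of the stretching of the two forming bonds in the imaginary mode, C3-C5 makes up 73%. The path runs in one stage.

That leaves the energy profile. Energies are given in electronic energy at ωB97M-V/def2-TZVP//B3LYP-D3(BJ)/def2-SVP in the gas phase and a barrier is counted from the complex of the two partners, unless something else is named. The climb from the complex comes out as a barrier of 10.3 kcal/mol at ωB97M-V/def2-TZVP//B3LYP-D3(BJ)/def2-SVP in the gas phase, in electronic energy, above the complex of the two partners. Where does the step end? The calculation closes the path with a -47.8 kcal/mol reaction energy at ωB97M-V/def2-TZVP//B3LYP-D3(BJ)/def2-SVP in the gas phase, in electronic energy, between the minima at the two ends of the path.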